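The reactant `[H]/N=[CH:7]\[C:8](=C)[CH:1]=[O:3]` carries three groups on one carbon. C8 bears a terminal methylene group, the aldehyde carbon C1 with its oxygen O3, and the imine carbon C7, whose nitrogen holds a hydrogen. The product `[H]/N=[CH:7]\[O:3][CH:1]=[C:8]=C` has the same imine carbon attached to oxygen, and an allene where the methylene-substituted carbon stood.

Which bonds have to change? C7-O3 forms and C8-C7 breaks. C8-C1 rises to a double bond, and C1-O3 drops to a single bond. The reacting atoms C7, C8, C1 and O3 close a ring of four atoms at the transition state, so the imine carbon moves from one end of a three-atom unit to the other.

What would one make of this from the structures alone? The forecaster reasoned that O3 would be the attacking end and C7 the end that takes the attack. It thought that the oxygen would start its new bond while the carbon-carbon bond was still intact, because attack on the imine carbon should be the easier event and the cleavage would need the developing allene to pull it apart. The forecaster pictured a passage in two stages, in which the new contact would tighten and the old bond would then release. The forecaster expected the transition state to be late. The forecaster argued that the four-membered arrangement and the conjugation given up should make the barrier high, and it thought that the in-plane lone pair on nitrogen could soften the cost.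

Now the path itself, from the reactant end. On conventions, what follows is electronic energy at B3LYP-D3(BJ)/def2-SVP in the gas phase wherever nothing else is named, with each barrier counted from the minimum at the reactant end of the path, and bond orders are Wiberg bond orders in the IAO basis.

Where does the top of the path lie, and where do C7, O3 and C8 stand there? In the calculation, 56% into the stretch of the path in which the bonds change, the electronic energy at B3LYP-D3(BJ)/def2-SVP in the gas phase stands at 72.0 kcal/mol above the minimum at the reactant end of the path; C7-O3 is 1.74 Å long (bond order 0.52), C8-C7 is 2.01 Å long (0.42). On the location of that saddle point, the blind forecast that the transition state would be late does not hold: judged by how far the bond changes have come, the transition state is central.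

Do the two bonds of the migrating carbon change in any sequence? The forecast that C7-O3 would change before C8-C7 along the path stays open: the calculation does not settle it. As to the form of the passage, the forecast that the path would run in two stages does not hold: along the path the bonds change in one stage.

What is left to look at beyond the top is the imine carbon near the product end, now attached to oxygen. Close to the end of the stretch, 97% into the stretch of the path in which the bonds change, the electronic energy at B3LYP-D3(BJ)/def2-SVP in the gas phase stands at 39.0 kcal/mol above the minimum at the reactant end of the path; C7-O3 is 1.42 Å long (bond order 0.93), C8-C7 is 2.38 Å long (0.04).

How high is the climb? The path's own level yields a barrier of 72.0 kcal/mol in electronic energy above the minimum at the reactant end of the path at B3LYP-D3(BJ)/def2-SVP in the gas phase. A single-point energy on the same geometries gives a barrier of 74.8 kcal/mol in electronic energy above the minimum at the reactant end of the path at ωB97M-V/def2-TZVP//B3LYP-D3(BJ)/def2-SVP in the gas phase. For the height, the blind forecast of 38.0 kcal/mol for the barrier in electronic energy above the minimum at the reactant end of the path at B3LYP-D3(BJ)/def2-SVP in the gas phase was 34.0 kcal/mol too low.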